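`COC(=O)O[C:1]1=[CH:9][CH2:8]N(C)[CH2:3]1`

Start with what the drawing gives. C1 carries the oxygen of a methyl carbonate group and has no hydrogen of its own; its double bond runs to C9, which has one hydrogen. The two other ring carbons, C8 and C3, are methylene carbons, and each is bonded to the ring nitrogen, which bears a methyl group. C8 is joined to C9, and C3 is joined to C1. So the ring runs C1, C9, C8, nitrogen, C3 and back to C1, five atoms in all, with one carbon-carbon double bond.

The reaction as drawn is `COC(=O)O[C:1]1=[CH:9][CH2:8]N(C)[CH2:3]1>>COC(=O)O[c:1]1[cH:9][cH:8]n(C)[cH:3]1.[H][H]`.

On the right stands a pyrrole ring with the same two groups still in place, next to a molecule of hydrogen. Nothing else appears on either side of the arrow: no oxidant, no base, no metal. All the hydrogen that leaves comes from the ring itself. H8 comes off C8 and H3 comes off C3, so the two carbons that flank the nitrogen each give up one hydrogen and keep one. The two departing hydrogens start on different carbons, with the nitrogen between those carbons, and H8-H3 is the new bond. In the ring, C8-C9 rises to a double bond, C1-C3 rises to a double bond, and C9-C1 drops to a single bond. The ring ends with two double bonds where it started with one. The carbonate group and the methyl on nitrogen keep all their bonds as drawn. The whole job is to take two hydrogens off one ring and pair them. How high is the barrier to that?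

No structure was relaxed in a solvent: each number there rests on single points at the gas-phase geometries and is set against the gas phase; energies are electronic, at B3LYP-D3(BJ)/def2-SVP, the barrier counted from the minimum at the reactant end of the path; 0.5 kcal/mol or less counts as about the same.

In the calculation, this loss of hydrogen has a barrier of 46.6 kcal/mol in the gas phase.

In the conductor-like model acetonitrile lowers the barrier by 0.7 kcal/mol and toluene lowers it by 0.4 kcal/mol: the second counts as about the same as in the gas phase.

In SMD acetonitrile lowers the barrier by 0.5 kcal/mol and toluene leaves it unchanged to the tenth of a kcal/mol: both count as about the same as in the gas phase.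

The conductor-like model and SMD lie within 0.5 kcal/mol of each other in the barrier, for each solvent.

By charge is meant the IAO charge.

The named atoms are the ring carbons C1, C8, C3 and C9 and the hydrogens H3 and H8: H8-C8 and C3-H3 break, H8-H3 forms, C8-C9 and C1-C3 rise to double bonds, and C9-C1 drops to a single bond.

At the transition state the named atoms bear 0.24 e less charge, signs aside, than at the reactant end of the path.

Of every 100 steps computed alike whose named atoms bear over 0.10 e less charge, signs aside, at the transition state, acetonitrile in the conductor-like model lowers the barrier in 31, leaves it about the same in 36 and raises it in 33: this step is one of the 31 with the lower barrier; in SMD acetonitrile leaves this step's barrier about the same.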